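Let's begin at the reactant end of the path, before any bond has started to change. Take the step as drawn: `CC[N-:5]/[N+:3](C)=[N:8]/C.COC(=O)[CH:7]=[CH2:1]>>CC[N:5]1[N:3](C)[N:8](C)[CH2:1][C@@H:7]1C(=O)OC`. The step drawn here, read from left to right, is a 1,3-dipolar cycloaddition of an azimine to an alkene.

What do you have on the left? Two separate molecules. The azimine `CC[N-:5]/[N+:3](C)=[N:8]/C` is a chain of three nitrogens, N5, N3 and N8, and each of them carries one alkyl group. N5 carries an ethyl group and a formal negative charge. N3, in the middle, carries a methyl group and a formal positive charge. N8 carries a methyl group too, and it is joined to N3 by a double bond, whereas N5 is joined to N3 by a single bond.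

And the partner? The alkene `COC(=O)[CH:7]=[CH2:1]` is the methyl ester of acrylic acid. Its double bond runs between C1 and C7. C1 is a methylene end, with two hydrogens and no other group. C7 carries one hydrogen and the ester group, attached through the carbonyl carbon.

Which atoms meet? Read the labels across the arrow. N8-C1 forms, so the methyl-bearing end of the azimine goes to the methylene end of the alkene. N5-C7 forms as well, so the ethyl-bearing end of the azimine goes to the carbon that holds the ester group. Two bonds form, and no bond breaks outright. What gives way, then? N8-N3 drops to a single bond, and C1-C7 drops to a single bond. N5-N3 is drawn single on both sides of the arrow.

Now look at the right-hand side. The product `CC[N:5]1[N:3](C)[N:8](C)[CH2:1][C@@H:7]1C(=O)OC` is a neutral molecule with a five-membered ring: N5, N3, N8, C1 and C7, three nitrogens in a row and two carbons in a row. The formal charges on N5 and N3 are gone. Each ring nitrogen keeps its alkyl group: ethyl on N5, methyl on N3 and methyl on N8. C1 is now a ring methylene bonded to N8. C7 keeps its hydrogen and its ester group, sits next to N5, and is a stereocentre, drawn with one configuration.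

Between these two ends lies the saddle point, where the reacting atoms form a ring of five atoms, in an endo arrangement, with the ester's carbonyl group s-cis to the reacting C1-C7 double bond.

Counted from the complex of the two partners, the energies are electronic, at B3LYP-D3(BJ)/def2-SVP in the gas phase; how far a bond has come is measured by the share made of its change in Wiberg bond order from end to end of the path. This step's barrier is 14.2 kcal/mol and its reaction energy -20.0 kcal/mol. The saddle point in numbers: N8-C1 1.88 Å (bond order 0.54) and N5-C7 2.37 Å (bond order 0.27). The 45 steps of its class, computed alike, have a median of 39% for how far the two forming bonds have come at the saddle point, and eight of ten lie between 35% and 41%; here it is 41% on the mean: this step lies at the upper edge of that span. Up to a reaction energy of -26.9 kcal/mol, their median, these steps make up the more downhill half, with saddle points at a median of 38%; the other half at 40%: in this class the bonds have come less far at the saddle points of the more downhill steps; this step is of the less downhill half. Three classes, computed alike and ordered by their median reaction energies, each with that median and, behind it, the median of how far the bonds have come at its saddle points: 223 steps of the kind a 1,3-dipolar cycloaddition of a nitrone to an alkyne: -43.3 kcal/mol, 31%; this step's own class, 45 steps: -26.9 kcal/mol, 39%; 128 steps of the kind a loss of dihydrogen from a five-membered ring (a 1,4-elimination across the ring): +10.1 kcal/mol, 47%.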